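What could the forecaster see, and what could it not? It saw the structures, the bonds that change, the level and the medium; it saw no energy, no length and no bond order. The step as drawn is `C[C@@H:9](c1ccc(F)cc1)[CH2:5][O:8][CH:3]=[O:6]>>C[C:9](c1ccc(F)cc1)=[CH2:5].[O:8]=[CH:3][OH:6]`.

As drawn, from left to right, this step is an ester pyrolysis (syn elimination of an acid from a carboxylic or carbonic ester).

What can be read off the drawing? On the left, C5 is a methylene carbon bonded to the ester oxygen O8. Its neighbour C9 carries a methyl group, the fluorophenyl ring and H9. O8 is joined to C3, and C3 carries the carbonyl oxygen O6. On the right stand an alkene and formic acid, with the former H9 now on O6. H9-O6 forms, and H9-C9 and C5-O8 break. In the same step, C9-C5 rises to a double bond, O8-C3 rises to a double bond and C3-O6 drops to a single bond.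

How hard should that be? The forecaster reasoned that a primary C5 would poorly stabilise the partial positive charge building on it, and that this would push the barrier up. It reasoned that H9 on the tertiary benzylic C9 would be comparatively easy to remove, and that the developing double bond would conjugate with the ring. The forecaster judged that the formate would be a reasonably good leaving fragment. The forecaster concluded that the barrier would come from the balance of the primary carbon against the benzylic hydrogen. The forecaster expected C5-O8 and H9-C9 both to be lengthened at the transition state. The forecaster pictured each bond as roughly midway through its change, and it reasoned that the transition state would be central.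

All of that is argument, and a sceptic wants the numbers. How high is the climb? The level is ωB97M-V/def2-TZVP//B3LYP-D3(BJ)/def2-SVP in the gas phase and the energies are given in free energy (harmonic, 1 M), unless something else is named; a barrier is counted from the minimum at the reactant end of the path. The calculation arrives at a barrier of 49.1 kcal/mol in free energy (harmonic, 1 M) above the minimum at the reactant end of the path at ωB97M-V/def2-TZVP//B3LYP-D3(BJ)/def2-SVP in the gas phase. The blind forecast of 44.0 kcal/mol for the barrier in free energy (harmonic, 1 M) above the minimum at the reactant end of the path at ωB97M-V/def2-TZVP//B3LYP-D3(BJ)/def2-SVP in the gas phase came out 5.1 kcal/mol too low.

What separates the two ends of the path? The calculation also brings a reaction energy in free energy (harmonic, 1 M) between the minima at the two ends of the path at ωB97M-V/def2-TZVP//B3LYP-D3(BJ)/def2-SVP in the gas phase that comes to 4.7 kcal/mol.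

Next, what happens to the hydrogen? The computed path opens with H9-C9 at 1.10 Å at the reactant end of the path, and the optimised structure then has H9-C9 at 1.29 Å at the transition state. The forecast of 1.38 Å for H9-C9 came out 0.09 Å too long, which counts as a hit. Where is H9 bound for? The path shows H9-O6 at 1.33 Å and then H9-O6 at 0.98 Å at the product end of the path.

The carbon-oxygen bond still has to be checked. It enters with C5-O8 at 1.44 Å at the reactant end of the path and stands in the optimised structure with C5-O8 at 2.02 Å at the transition state. On that stretch, the forecast of 2.05 Å for C5-O8 came out 0.03 Å too long, which counts as a hit.

Distances say where the atoms are, yet what has to be known now is how much bonding remains. The charges are IAO charges and the bond orders are of Wiberg's kind, in the IAO basis, at B3LYP-D3(BJ)/def2-SVP. The saddle point carries H9-C9 with a bond order of 0.46 at the transition state, C5-O8 with a bond order of 0.37 and H9-O6 with a bond order of 0.34. In the skeleton of heavy atoms there stand C9-C5 with a bond order of 1.33, O8-C3 with a bond order of 1.49 and C3-O6 with a bond order of 1.45.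

Does charge shift as well? The hydrogen in flight holds 0.14 e on H9 at the reactant end of the path and 0.27 e on H9 at the transition state. The departing oxygen O8 holds -0.33 e on O8 at the reactant end of the path and -0.45 e on O8 at the transition state.

One question remains: where on the path does the saddle point lie? Along the path the bonds change in one stage. Bond by bond, H9-O6 stands at 43% of its change in bond order at the transition state, H9-C9 stands at 51% of its change in bond order and C5-O8 stands at 60% of its change in bond order. On average the three forming and breaking bonds stand at 51% of their change in bond order. The blind forecast that the transition state would be central holds: the transition state is central.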